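Take the groups first, and take them from the drawing: `CC(=O)[C:2](/[CH:6]=[CH:9]\[CH:3]=[CH2:1])=[O:7]>>CC(=O)[C:2]1=[CH:6][CH:9]=[CH:3][CH2:1][O:7]1`. The step drawn here, read from left to right, is a 6 pi electrocyclic ring closure. What do you find on the reacting atoms? On C2 you find an acetyl group, the one group other than hydrogen anywhere on the reacting chain. C2 is itself a carbonyl carbon, with O7 as its oxygen, and the acetyl group places a second carbonyl group directly next to it, with a methyl group on that carbonyl carbon. And at the other end of the chain? C1 is a bare methylene end, carrying two hydrogens and bonded to C3. C3, C9 and C6 each carry one hydrogen and nothing beyond their neighbours in the chain. O7 bears no group at all: it is a carbonyl oxygen.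

Now walk along the reactant, `[CH2:1]=[CH:3]/[CH:9]=[CH:6]\[C:2](=[O:7])C(C)=O`. Starting at C1, you meet a double bond to C3, a single bond to C9, a double bond to C6, a single bond to C2 and a double bond to O7. Double and single bonds alternate all the way from the methylene end to the carbonyl oxygen.

Which bonds have to change to reach `CC(=O)[C:2]1=[CH:6][CH:9]=[CH:3][CH2:1][O:7]1`? Compare the two drawings atom by atom. C1-O7 forms: this is the one new bond of the step, and it joins the methylene end to the carbonyl oxygen. No bond breaks. Everything else is a change of order. C1-C3 drops to a single bond, C9-C6 drops to a single bond, and C2-O7 drops to a single bond. C3-C9 rises to a double bond, and C6-C2 rises to a double bond.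

What do you hold at the end? The product is a six-membered ring with one oxygen atom in it and two carbon-carbon double bonds. In that ring O7 is bonded to C1 and to C2, and C1 is a methylene group bonded to O7 and C3. C2 has a double bond to C6 and a single bond to O7, and it still carries the acetyl group. That acetyl group is drawn alike on both sides, with its carbonyl group and its methyl group untouched.

How far a bond has come means the share that it has made of its change in Wiberg bond order between the path's two ends; energies are electronic, at B3LYP-D3(BJ)/def2-SVP, in the gas phase, counted from the minimum at the reactant end of the path. The step has a barrier of 15.1 kcal/mol and a reaction energy of -7.0 kcal/mol. At the saddle point C1-O7 measures 1.99 Å (bond order 0.38). At the saddle point the forming bond has come 37% of its way; its class, 174 steps computed alike, has a median of 40%, with eight of ten from 37% to 41%: this step lies at the lower edge of that span, within a point of its end. Cut in two at their median reaction energy, -22.7 kcal/mol, these steps part so: the more downhill half has its saddle points at a median of 41%, the other half at 39%: 2 points apart, the more downhill half the further along, but step by step the tie is weak (a correlation of -0.45 between reaction energy and progress; short of -0.50): in this class the two halves do not part clearly; this step is of the less downhill half. Its class beside two others computed alike, in the order of their median reaction energies; each gives that median and the median of how far the bonds have come at the saddle points: 120 steps of the kind an epoxidation of an alkene by a peracid (the Prilezhaev reaction): -52.6 kcal/mol, 28%; this step's own class, 174 steps: -22.7 kcal/mol, 40%; 67 steps of the kind a [1,7]-sigmatropic hydrogen shift: -3.7 kcal/mol, 49%. Eight of ten or more of the steps of this step's class keep within 3 points of its median; allow for as much on a next step of the class.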